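`O=[C:2]=[CH:1]Cl.C1COC([CH:9]=[O:8])O1>>O=[C:2]1[C@H:1](Cl)[C@H:9](C2OCCO2)[O:8]1`

`O=[C:2]=[CH:1]Cl.Fc1cc(F)cc([CH:9]=[O:8])c1>>O=[C:2]1[C@@H:1](Cl)[C@@H:9](c2cc(F)cc(F)c2)[O:8]1`

Read from left to right, both reactions drawn here are of one class: each is a [2+2] cycloaddition of a ketene with a carbonyl compound to a beta-lactone.

What stays the same in both: the ketene, chloroketene, with C1 carrying the chlorine and one hydrogen, and C2 as the central carbon, double bonded to C1 and to its own oxygen. The other partner in each case is an aldehyde, with C9 as the carbonyl carbon, carrying one hydrogen, and O8 as the carbonyl oxygen. The bond changes are shared, told once here: C1-C9 forms and C2-O8 forms, two new bonds. C1-C2 drops to a single bond, and C9-O8 drops to a single bond. The oxygen on C2 stays a carbonyl oxygen. One group is changed, the one on C9. In the 1,3-dioxolan-2-yl member it is a saturated five-membered ring with two oxygens, attached through the ring carbon between them. In the 3,5-difluorophenyl member it is a benzene ring attached through one ring carbon, with a fluorine at each of the two meta positions. Either way the group sits directly on a reacting atom: C9, one end of the new C1-C9 bond. Products: a four-membered ring of C1, C2, O8 and C9, a beta-lactone, with the chlorine on C1, the varied group on C9 and the carbonyl at C2.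

No structure is optimised anew for either level: the geometries are those of B3LYP-D3(BJ)/def2-SVP; at 1.0 kcal/mol or less a gap counts as too close to call; the barriers are told in electronic energy, in the gas phase; for either member a barrier is the height above the separated molecules. The 1,3-dioxolan-2-yl member comes to a barrier of 10.0 kcal/mol at B3LYP-D3(BJ)/def2-SVP, the 3,5-difluorophenyl member to one of 13.1 kcal/mol; between the two lies a gap of 3.1 kcal/mol, the 1,3-dioxolan-2-yl member being the lower. The barriers at B3LYP-D3(BJ)/def2-TZVP are 13.4 kcal/mol for the 1,3-dioxolan-2-yl member and 15.7 kcal/mol for the 3,5-difluorophenyl member; the 1,3-dioxolan-2-yl member's is the lower by 2.3 kcal/mol. From B3LYP-D3(BJ)/def2-SVP to B3LYP-D3(BJ)/def2-TZVP the 1,3-dioxolan-2-yl member's barrier moves by +3.4 kcal/mol and the 3,5-difluorophenyl member's by +2.6 kcal/mol: the gap (the 3,5-difluorophenyl member's barrier less the 1,3-dioxolan-2-yl member's) goes from +3.1 kcal/mol to +2.3 kcal/mol and so moves by 0.8 kcal/mol. Across 461 counted pairs of 357 reactions in this class, barriers move by 2.8 kcal/mol in the median, gaps by 0.4 kcal/mol, each taken without its sign; in eight of ten pairs the gap moves by 0.8 kcal/mol at most; where the gap is called at B3LYP-D3(BJ)/def2-SVP, in 338 pairs, the order holds at B3LYP-D3(BJ)/def2-TZVP in 323, turns in none and is too close to call in 15; this pair is one of those counted. As for a further pair of this class, the gap at B3LYP-D3(BJ)/def2-TZVP is estimated as the gap at B3LYP-D3(BJ)/def2-SVP, plus or minus 0.8 kcal/mol in eight cases of ten; against a gap's 0.4 kcal/mol, a barrier's own median move is 2.8 kcal/mol: twice as much or more; what is counted is how the change of level carries through a pair, not the error of either level. For this pair the gap's move is 0.8 kcal/mol: within the 0.8 kcal/mol of eight in ten; the order of the two holds, with the 1,3-dioxolan-2-yl member the lower at B3LYP-D3(BJ)/def2-SVP as at B3LYP-D3(BJ)/def2-TZVP.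

How often such an estimate holds was counted on some computed cases of the class; for further cases it may hold less often.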